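The question is what the step `[H]/N=C1/C[C@@H:2]2[CH-:8][N@H+:1]12>>[H]/N=C1/C[CH:2]=[CH:8][NH:1]1` does to its bonds and how high its barrier stands. As drawn, N1 carries one hydrogen and the positive charge and is bonded to C2, to C8 and to the carbon of the imine group; C8 carries one hydrogen and the negative charge; C2 carries one hydrogen and a methylene group. In this step, as in every member of its class, a carbon-nitrogen bond breaks and a carbon-carbon single bond becomes a double bond; the members are steps that start from one molecule, all from a public data set and recomputed here. Membership goes by the changing bonds and by which of them share an atom, not by what else the molecule bears; the largest member has 10 non-hydrogen atoms.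

The reactant is a fused bicycle with zero net charge: a three-membered ring of N1, C2 and C8 shares the N1-C2 bond with a four-membered ring of N1, C2, the methylene carbon and the imine carbon. The imine group has its nitrogen outside both rings, with a hydrogen on that nitrogen. One molecule reacts here, and its two rings open into one. N1-C2 breaks. C8-C2 rises to a double bond. New in the product is a neutral five-membered ring of N1, C8, C2, the methylene carbon and the imine carbon, in which C2 and C8 each bear one hydrogen and N1 is an uncharged nitrogen with its N-H bond. At the saddle point the reacting atoms N1, C2 and C8 form a ring of three atoms.

Geometries from B3LYP-D3(BJ)/def2-SVP; on them electronic energies in the gas phase, barriers from the minimum at the reactant end of the path. 11.1 kcal/mol at M06-2X/def2-TZVP, 10.2 kcal/mol at ωB97M-V/def2-TZVP: this step's barrier moves by -0.9 kcal/mol between the two. Eight of ten of the 87 steps of its class computed alike show a move between -1.5 kcal/mol and -0.3 kcal/mol, with a median of -0.9 kcal/mol: this step lies inside that span. For a next step of this class computed alike, add the class's median to its barrier at M06-2X/def2-TZVP and allow 0.6 kcal/mol either way for the barrier at ωB97M-V/def2-TZVP: it held in eight of ten or more of these steps. Taken as it is, this step's barrier at M06-2X/def2-TZVP misses the one at ωB97M-V/def2-TZVP by 0.9 kcal/mol; adding the median gives 10.2 kcal/mol and leaves 0.0 kcal/mol: within the allowance. This step is one of the 87 steps counted.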